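The bonds that have to be made and broken carry their atom labels in the reaction `C[CH2:4][OH:9].C[N:2]=[CH2:6]>>C[CH:4]=[O:9].C[NH:2][CH3:6]`. The step drawn here, read from left to right, is an uncatalysed transfer of two hydrogens from an alcohol to an imine. On the product side H4-C6 and H9-N2 are new bonds, and H4-C4 and O9-H9 are gone: H4 passes from C4 to C6, and H9 passes from O9 to N2. The alcohol `C[CH2:4][OH:9]` is ethanol, in which C4 carries a methyl group, O9 and two hydrogens, one of them H4, and O9 carries H9. The imine `[CH2:6]=[N:2]C` has a methyl group on N2, and its methylene end C6 is double-bonded to N2. Opposite them stand the aldehyde `C[CH:4]=[O:9]`, which is acetaldehyde, and the amine `C[NH:2][CH3:6]`, which is dimethylamine. In the aldehyde C4-O9 rises to a double bond, and C4 bears a methyl group and one hydrogen. In the amine C6-N2 drops to a single bond, C6 is a methyl group that includes H4, and N2 bears two methyl groups and the former H9. The two levels differ in how the energy is computed, not in the structures: the geometries are those of B3LYP-D3(BJ)/def2-SVP; the comparison is of electronic energies in the gas phase; by reaction energy is meant the difference between the separate, relaxed molecules of the two sides. This step's reaction energy reads -7.0 kcal/mol at M06-2X/def2-TZVP and -8.2 kcal/mol at ωB97M-V/def2-TZVP: the reaction energy shifts by -1.2 kcal/mol. In this class, with 188 steps counted, the median shift is -1.2 kcal/mol and eight of ten fall between -1.6 kcal/mol and -0.9 kcal/mol; among those counted, this step lies inside that span. For a further step in this class, take 1.2 kcal/mol off its reaction energy at M06-2X/def2-TZVP to estimate the one at ωB97M-V/def2-TZVP; 0.4 kcal/mol is the margin, that span's farthest reach from its median; that margin is on the change of level alone. On this step -7.0 kcal/mol less 1.2 kcal/mol gives -8.2 kcal/mol, which is the value computed at ωB97M-V/def2-TZVP to the tenth; taken over unchanged, the value at M06-2X/def2-TZVP would lie 1.2 kcal/mol from the one at ωB97M-V/def2-TZVP.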